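`C[C:6]1(C)[CH:8]=[CH:1][C:9](c2ccoc2)=[CH:7][S:3]1`

Among S3-C6, S3-C7, C6-C8, C8-C1, C1-C9 and C9-C7, which bonds have to be made and which have to be broken? The step is drawn as `C[C:6]1(C)[CH:8]=[CH:1][C:9](c2ccoc2)=[CH:7][S:3]1>>C[C:6](C)=[CH:8]/[CH:1]=[C:9](/c1ccoc1)[CH:7]=[S:3]`.

As drawn, from left to right, this step is a six-electron ring opening of a 2H-thiopyran, in which the bond from sulfur to the saturated ring carbon breaks, to an open-chain thiocarbonyl compound with a cis middle double bond.

What is the molecule on the left? It is a six-membered ring of one sulfur and five carbons. The ring runs from S3 to C6, on to C8, C1, C9 and C7, and back to S3.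

What sits on the ring atoms that react? C6 carries two methyl groups and has no hydrogen. C9 carries a furan ring, joined through a furan carbon that has no bond to the furan oxygen. C1, C7 and C8 each carry one hydrogen.

What is the molecule on the right? It is an open chain with S3 at one end and C6 at the other, and its atoms run S3, C7, C9, C1, C8, C6.

Which bond is lost? S3-C6 breaks, and no new bond joins two atoms that were apart on the left.

Which bonds differ in order? S3-C7 rises to a double bond. C6-C8 rises to a double bond. C1-C9 rises to a double bond. C8-C1 drops to a single bond. C9-C7 drops to a single bond.

By reaction energy is meant the difference between the reactant and the product, each at its lowest located minimum; both levels are run on one set of geometries, from B3LYP-D3(BJ)/def2-SVP; all energies are electronic energies in the gas phase.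

For this step the calculation gives a reaction energy of 12.7 kcal/mol at B3LYP-D3(BJ)/def2-SVP and of 19.8 kcal/mol at ωB97M-V/def2-TZVP; the shift is +7.1 kcal/mol.

Among the 290 steps counted for this class, the median shift is +5.6 kcal/mol and eight of ten fall between +3.8 kcal/mol and +7.0 kcal/mol; this step is among those counted and lies over that span.

On a further step of the class, the estimate of the reaction energy at ωB97M-V/def2-TZVP is the value at B3LYP-D3(BJ)/def2-SVP plus 5.6 kcal/mol, give or take 1.8 kcal/mol (how far that span reaches from its median); the margin tells how well the one level can stand in for the other in this class, not how accurate either is.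

For this step the rule yields 12.7 kcal/mol plus 5.6 kcal/mol, that is 18.3 kcal/mol; at ωB97M-V/def2-TZVP the calculation gives 19.8 kcal/mol, 1.5 kcal/mol away, inside the margin; a step beyond the span's end nearer the median can still lie inside the margin, which is the span's longer side.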